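Start with the groups that sit on and next to the reacting atoms in `C[S@@:9](=O)[O:6][CH2:5][C:7](Oc1ccccc1)=[CH2:2]>>C[S@:9](=O)([CH2:2][C:7](Oc1ccccc1)=[CH2:5])=[O:6]`. As drawn, from left to right, this step is a [2,3] rearrangement of an allyl sulfinate to an allyl sulfone. In the sulfinate, S9 carries a methyl group and a doubly bonded oxygen, and its third bond runs to O6, which links it to the methylene carbon C5. C5 is bonded to C7, and C7 bears a phenoxy group and a double bond to the terminal methylene carbon C2. The phenoxy group therefore stands on the central carbon of the allyl unit, next to both of its ends. Each end is a plain methylene carbon with no further substituent. In the step, C5-O6 breaks and C2-S9 forms. The reacting atoms C2, C7, C5, O6 and S9 make up a ring of five atoms at the saddle point. In the sulfone, S9 bears the methyl group, two doubly bonded oxygens and C2. O6-S9 rises to a double bond. C7-C5 rises to a double bond, which makes C5 the new terminal methylene carbon, and C2-C7 drops to a single bond. On geometries from B3LYP-D3(BJ)/def2-SVP throughout: electronic energies in the gas phase, with barriers from the reactant at its lowest located minimum. At B3LYP-D3(BJ)/def2-SVP this step's barrier is 38.1 kcal/mol, at B3LYP-D3(BJ)/def2-TZVP 31.7 kcal/mol: a move by -6.4 kcal/mol. The 38 steps of its class computed alike show -7.2 kcal/mol in the median for that change, eight of ten between -7.8 kcal/mol and -6.3 kcal/mol: this step lies inside that span. Add the class's median to a barrier at B3LYP-D3(BJ)/def2-SVP: in eight of ten or more of these steps the sum lay within 0.9 kcal/mol of the barrier at B3LYP-D3(BJ)/def2-TZVP; on a next step of the class allow for as much. This step's own barriers, 38.1 kcal/mol at B3LYP-D3(BJ)/def2-SVP and 31.7 kcal/mol at B3LYP-D3(BJ)/def2-TZVP, differ by 6.4 kcal/mol; adding the median gives 30.9 kcal/mol and leaves 0.8 kcal/mol: within the allowance. None of the 38 steps counted is this step.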